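The bonds to be broken and made are those between the labelled atoms of `CC(C)[C@@H]1[C@@H]([N+](=O)[O-])[C@H:1]2[CH:6]=[CH:3][C@@H:9]1[C:4](=O)[O:8]2>>O=[C:4]=[O:8].CC(C)[C@@H]1[C@@H]([N+](=O)[O-])[CH:1]=[CH:6][CH:3]=[CH:9]1`.

The step drawn here, read from left to right, is a retro-Diels-Alder loss of carbon dioxide from the bicyclic adduct of a 2-pyrone and an alkene.

Which bonds break? Two bonds break: C9-C4, between two carbons, and C1-O8, between carbon and oxygen. C4 and O8 are neighbours, so the two breaking bonds stand at the two ends of one short chain of atoms, and that chain leaves as a single molecule.

Which bonds are made? No bond forms between atoms that stood apart in the reactant. The changes lie in bonds already there: C9-C3, C6-C1 and O8-C4 each rise to a double bond, and C3-C6 drops to a single bond.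

What is the reactant? It is `CC(C)[C@@H]1[C@@H]([N+](=O)[O-])[C@H:1]2[CH:6]=[CH:3][C@@H:9]1[C:4](=O)[O:8]2`, a bicycle with C1 and C9 as bridgeheads, joined by three bridges of two atoms each. One bridge is C6 and C3, with a double bond between them. A second is O8 and C4, a ring ester, in which C4 also carries a carbonyl oxygen. The third is a pair of saturated carbons, one bearing a nitro group and the other an isopropyl group.

What sits at the reacting atoms? C1 bears one hydrogen, O8, C6 and the carbon with the nitro group. C9 bears one hydrogen, C4, C3 and the carbon with the isopropyl group. C3 and C6 each bear one hydrogen.

What comes out? The products are `O=C=O` and `CC(C)[C@H]1[CH:9]=[CH:3][CH:6]=[CH:1][C@@H]1[N+](=O)[O-]`, a six-membered carbon ring with two double bonds linked by the single bond C3-C6, its nitro and isopropyl groups standing on the two neighbouring saturated carbons.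

B3LYP-D3(BJ)/def2-SVP for energies, geometries and harmonic frequencies alike, an ideal gas at 298.15 K and 1 atm; in this class one molecule passes through the saddle point, and barriers count from the reactant at its lowest located minimum.

From electronic to Gibbs free energy a barrier adds three changes: zero-point energy, thermal enthalpy, and entropy times minus the temperature.

32.3 kcal/mol in electronic energy, 28.8 kcal/mol in free energy: a correction of -3.5 kcal/mol.

By itself the entropy term is -1.3 kcal/mol: on one molecule's way to the saddle point, translation and nearly all rotation stay as they were.

59 reactions of the class are counted: their median correction is -3.1 kcal/mol, and four of five run from -3.6 kcal/mol to -2.7 kcal/mol; here it lies inside that range.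

What to try on a further reaction of the class: take off 3.1 kcal/mol, allow a margin of 0.5 kcal/mol; at least four cases in five stayed inside that.

Here: 29.2 kcal/mol with the median correction, 28.8 kcal/mol by the calculation: 0.4 kcal/mol apart, inside the margin.

How often such an estimate holds was counted on some computed cases of the class; for further cases it may hold less often.

On the same geometries the more reliable ωB97M-V/def2-TZVP gives this step an electronic barrier of 39.3 kcal/mol.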